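Notes to self on `C[C@@H:6]1C[C@@:9]2(C1)[O:8][CH2:2]2>>C[C:6]12C[CH:9]1C2.[O:8]=[CH2:2]`. Read the drawing before anything else. The reactant `C[C@H:6]1C[C@:9]2([CH2:2][O:8]2)C1` is a cyclobutane whose carbon C9 is also a member of an epoxide ring, the other two epoxide atoms being O8 and the methylene carbon C2. Opposite C9 in the four-membered ring stands C6, which carries a methyl group and the hydrogen H6. Two ring methylene groups sit between C6 and C9, one on each side.

The products are `C[C:6]12C[CH:9]1C2` and `[CH2:2]=[O:8]`. On C9, the epoxide bonds C9-O8 and C9-C2 break. C6-H6 breaks too. In return C9-H6 forms and C6-C9 forms, a new bond across the cyclobutane. O8 and C2 stay bonded, and C2-O8 rises to a double bond. In the hydrocarbon product the methyl group stands on C6 and the former H6 on C9.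

What would one say from the structures alone? The forecaster pictured C9 as a carbon stripped of both epoxide bonds that would have to be refilled by H6 and by C6. It reasoned that splitting an epoxide into a carbonyl compound and a divalent carbon should cost a great deal of energy, and that the insertion into C6-H6 would pay back only part of it. The forecaster expected the bicyclic frame to give back hardly anything further, and it thought that the methyl group on C6 would help a bit. The barrier was therefore expected to be very high. On geometry, the forecaster argued that C6 and C9 should be close in the reactant, so that C6-C9 would need only some shortening and would carry a small share of a bond. The hydrogen transfer was expected to be the more advanced change, with C6-H6 clearly stretched.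

The data set of Grambow, Pattanaik and Green reports no path followed down from this saddle point; it checked that the motion of the imaginary mode fits the bonds that change. The saddle point and the energies at B97-D3/def2-mSVP are the set's: electronic energies with zero-point energy in the gas phase, each side as the set optimised it, the molecules of a side together as one complex. Ours, at B3LYP-D3(BJ)/def2-SVP on the set's geometries, are the bond orders (Wiberg, IAO basis), the IAO charges and any energy named at that level.

How long are the changing bonds at the saddle point? The optimised structure has C9-H6 at 1.34 Å and C6-C9 at 1.80 Å and C6-H6 at 1.44 Å and C9-C2 at 1.60 Å and C9-O8 at 2.13 Å at the transition state. For reference, the epoxide side begins with a C9-O8 distance of 1.42 Å in the reactant and a C9-C2 distance of 1.47 Å. The two epoxide bonds can be set side by side: the bond order of C9-C2 at the transition state, 0.81, is larger than that of C9-O8, 0.30. In shares, C9-O8 stands at 68% of its change in bond order at the transition state, and C9-C2 stands at 18% of its change in bond order. Oxygen is worth a look here, with O8 with a charge of -0.40 e in the reactant and O8 with a charge of -0.56 e at the transition state.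

Next the hydrogen. The bond it leaves shows a C6-H6 distance of 1.10 Å in the reactant. The blind forecast of 1.28 Å for C6-H6 at the transition state was 0.16 Å too short. Its new bond: C9-H6 stands at 50% of its change in bond order. About the ring closure, the forecast of 1.95 Å for C6-C9 was 0.15 Å too long, which counts as a hit. Comparing the two bonds on C6: the forecast that C6-H6 would be further along than C6-C9 at the transition state holds: at the transition state, C6-C9 is less advanced than C6-H6; by the shares of their change, 58% for C6-H6 and 28% for C6-C9.

Where does the whole structure stand? On average the several forming and breaking bonds stand at 44% of their change in bond order, and the saddle point is central. The mode check comes with a single imaginary frequency of 1342i cm-1.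

Now the energies. The climb comes out as a barrier of 78.4 kcal/mol above the reactant. The blind forecast of 68.0 kcal/mol for the barrier was 10.4 kcal/mol too low. The two sides differ by a reaction energy of 20.2 kcal/mol. For the way back the calculation has a reverse barrier above the products' complex that comes to 58.2 kcal/mol.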